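`Br[c:1]1o[cH:4][cH:6][cH:5]1.COC(=O)[C:2](F)=[CH2:8]`

On seeing the two structures, the forecaster thought of a cycloaddition in which the five-membered ring supplies four carbons and the fluorinated alkene supplies two. As drawn, C1 carries the bromine and sits next to the ring oxygen, as does C4. C2 carries both the fluorine and the ester group, and C8 is an unsubstituted methylene end. In the product C1-C8 and C4-C2 are new bonds, the oxygen has become a bridge, and C5-C6 rises to a double bond, while C1-C5, C4-C6 and C2-C8 drop to single bonds.

The forecaster reasoned that the ring would have to give up its cyclic stabilisation on the way to the bridged product. It reasoned that the barrier should therefore exceed that of an ordinary open-chain diene. The bromine was expected to do nothing useful, while the ester group was expected to help through conjugation with the alkene. The fluorine was thought to add nothing of weight. On the geometry, the forecaster argued that the attack should begin at C8, since charge arriving on the alkene would be taken up at C2 by the ester. The forecaster assumed that the two substituents on C2 would hold back its bond to C4. It thought that C1-C8 should be the shorter of the two contacts at the saddle point. With partial bonding at both ends, the saddle point was expected to lie about midway along the path.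

For naming the fragments, partner A is `Br[c:1]1[cH:5][cH:6][cH:4]o1`, which bears C1, C4, C5 and C6, and partner B is `[CH2:8]=[C:2](F)C(=O)OC`, which bears C2 and C8. The reacting atoms form a ring of six at the endo saddle point, where the ester carbonyl group is s-cis to the C2-C8 double bond, and the path has a single stage. The optimised structure has a C1-C8 distance of 1.99 Å at the transition state. On this contact, the forecast of 2.15 Å for C1-C8 was 0.16 Å too long. The other contact appears with a C4-C2 distance of 2.27 Å. The forecast of 2.50 Å for C4-C2 was 0.23 Å too long.

How far have the bonds come at this point? As a convention, charges are IAO charges and bond orders are Wiberg bond orders in the IAO basis, at B3LYP-D3(BJ)/def2-SVP. By that measure C1-C8 has covered 53% of the way to its product bond order at the transition state, and C4-C2 has covered 35% of the way to its product bond order. The calculation adds that on average the two forming bonds stand at 44% of their change in bond order, along with a synchronicity of 0.79 at the transition state. Regarding the position of the saddle point along the path, the blind forecast that the transition state would be central holds: this is a central transition state. Charge moves between the fragments as well: partner A has given up 0.13 e of charge at the transition state.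

The height of the climb remains. For the energies, the level is ωB97M-V/def2-TZVP//B3LYP-D3(BJ)/def2-SVP in the gas phase and the energies are given in free energy (low modes after Grimme, 1 atm), unless something else is named; a barrier is counted from the separated molecules. The product side comes out with a 0.3 kcal/mol reaction energy in free energy (low modes after Grimme, 1 atm) between the separate, relaxed molecules of the two sides at ωB97M-V/def2-TZVP//B3LYP-D3(BJ)/def2-SVP in the gas phase. The saddle point stands at a 34.6 kcal/mol barrier in free energy (low modes after Grimme, 1 atm) above the separated molecules at ωB97M-V/def2-TZVP//B3LYP-D3(BJ)/def2-SVP in the gas phase. Against that figure, the blind forecast of 27.0 kcal/mol for the barrier in free energy (low modes after Grimme, 1 atm) above the separated molecules at ωB97M-V/def2-TZVP//B3LYP-D3(BJ)/def2-SVP in the gas phase was 7.6 kcal/mol too low.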